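`FC(F)[C:6]#[N+:7][S-:9].C/[CH:2]=[N:3]/c1ccc(Cl)cc1>>C[C@H:2]1[S:9][N:7]=[C:6](C(F)F)[N:3]1c1ccc(Cl)cc1`

`[CH:6]#[N+:7][S-:9].C/[CH:2]=[N:3]/c1ccc(Cl)cc1>>C[C@@H:2]1[S:9][N:7]=[CH:6][N:3]1c1ccc(Cl)cc1`

One class holds both reactions shown: taken from left to right as drawn, either one is a 1,3-dipolar cycloaddition of a nitrile sulfide to an imine.

The single change between the two structures is the group on C6: the difluoromethyl member has a difluoromethyl group there, the hydrogen member a hydrogen atom. On the left-hand side of each reaction stand two molecules. One is the nitrile sulfide, a chain of C6, N7 and S9 with a triple bond C6-N7, a formal plus charge on N7 and a formal minus charge on S9. The other, the same in both members, is the imine, with a double bond N3-C2, a methyl group and a hydrogen on C2, and a para-chlorophenyl group on N3. On the right-hand side of each reaction stands one molecule with a five-membered ring. That ring is made of C2, S9, N7, C6 and N3, in that sequence. Two bonds are new on the right-hand side, C6-N3 and S9-C2, and they close the ring. No bond is gone entirely: C6-N7 drops to a double bond, and N3-C2 drops to a single bond. N7 and S9 carry no formal charge on the right-hand side. The group that varies sits directly on C6, an atom whose bonds change, on both sides: on the left C6 is bonded to that group and N7, on the right to that group, N7 and N3.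

What is compared throughout is the reaction energy at B3LYP-D3(BJ)/def2-SVP in the gas phase; reaction energies are ranked with their signs, the more negative being the lower, and not ranked at 1.0 kcal/mol or less apart; either member's reaction energy is a difference between the separate, relaxed molecules of the two sides: right-hand side less left-hand side; the four numbers rest on the structures optimised at B3LYP-D3(BJ)/def2-SVP, on which the harmonic frequencies are computed at the same level; in the free energies the temperature is 298.15 K and each molecule is an ideal gas at 1 atm; both reactions join two molecules into one; the entropy lost with the free motion of two molecules enters only the free energy, with a plus sign.

In electronic energy the reaction energy of the difluoromethyl member is -47.3 kcal/mol and that of the hydrogen member -44.0 kcal/mol; the difference comes to 3.3 kcal/mol, and the lower value belongs to the difluoromethyl member.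

In free energy, -29.7 kcal/mol is computed as the reaction energy of the difluoromethyl member, -27.2 kcal/mol as that of the hydrogen member: the difluoromethyl member is lower in reaction energy by 2.5 kcal/mol.

Run the hydrogen member's reaction forwards and the difluoromethyl member's backwards, on paper: the energy of that exchange is the hydrogen member's reaction energy less the difluoromethyl member's.

The shifts from electronic energy to free energy are +17.6 kcal/mol (the difluoromethyl member) and +16.8 kcal/mol (the hydrogen member); with its sign, the difference is +3.3 kcal/mol before and +2.5 kcal/mol after the change, 0.8 kcal/mol apart.

For this class the count runs over 67 pairs, which draw on 56 reactions: 0.6 kcal/mol is the median size of a difference's change, 17.4 kcal/mol that of a reaction energy's shift; in eight pairs out of ten the change is 2.0 kcal/mol or less; a lower member can be named in electronic energy in 51 pairs: in free energy the same member is lower in 47, the other in none, and the call is too close in 4; that count includes this pair.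

If a further pair from the class is to be judged, the difference in electronic energy is kept as the estimate in free energy, with 2.0 kcal/mol either way covering eight cases out of ten; the lower member stays the lower in 47 of 51 pairs that can be ranked; single reaction energies are shifted at least twice as much, 17.4 kcal/mol against 0.6 kcal/mol in the median; whether the harmonic treatment is right in itself, these counts do not say.

This pair: a change of 0.8 kcal/mol in the difference, within the 2.0 kcal/mol that covers eight pairs in ten; the difluoromethyl member stays the lower member, in electronic energy and in free energy.

How often such an estimate holds was counted on some computed cases of the class; for further cases it may hold less often.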